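Two bonds have to be made in `C[N+:3](=[CH2:5])[N-:1]C(=O)C(F)(F)F.C[C:6]#[C:2]C(F)(F)F>>C[N:3]1[CH2:5][C:6](C)=[C:2](C(F)(F)F)[N:1]1C(=O)C(F)(F)F`: C5-C6 and N1-C2. No drawn bond breaks outright, yet C5-N3 drops to a single bond, and C6-C2, a triple bond in `CC#CC(F)(F)F`, ends as a double bond. In `[CH2:5]=[N+:3](C)[N-:1]C(=O)C(F)(F)F` the drawing puts a formal positive charge on N3 and a formal negative charge on N1; the product carries neither. The product `CC1=C(C(F)(F)F)N(C(=O)C(F)(F)F)N(C)C1` holds a five-membered ring.

As drawn, from left to right, this step is a 1,3-dipolar cycloaddition of an azomethine imine to an alkyne.

A sceptic asks what a quoted barrier for this step actually is. How high does the saddle point stand? Above what is it counted: the two molecules far apart, or the complex they form? And how much of the number belongs to the method that produced it?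

The convention has to be fixed ahead of any figure: energies are given in electronic energy at ωB97M-V/def2-TZVP//B3LYP-D3(BJ)/def2-SVP in the gas phase and a barrier is counted from the separated molecules, unless something else is named. On that footing the step has a barrier of 17.1 kcal/mol in electronic energy above the separated molecules at ωB97M-V/def2-TZVP//B3LYP-D3(BJ)/def2-SVP in the gas phase.

The two molecules have to meet, though, and they can also be taken as already lying together. What does the count look like from there? The same saddle point then has a barrier of 16.4 kcal/mol in electronic energy above the complex of the two partners at ωB97M-V/def2-TZVP//B3LYP-D3(BJ)/def2-SVP in the gas phase. How far apart do the two zeros lie for the method that made the structures? Counted from the complex of the two partners the barrier in electronic energy at B3LYP-D3(BJ)/def2-SVP in the gas phase is 2.1 kcal/mol higher than counted from the separated molecules. Keep basis-set superposition in mind: with a double-zeta basis, partners that sit close use each other's basis functions, so the complex and the saddle point both come out a few kcal/mol too low relative to the separated molecules.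

That leaves the method. The structures can stay put while the energy is worked out anew, and each level can be asked about the same saddle point. Keeping the structures of the saddle point and of the minima on both sides as B3LYP-D3(BJ)/def2-SVP gave them, the barrier in electronic energy above the separated molecules in the gas phase is 10.9 kcal/mol at B3LYP-D3(BJ)/def2-SVP, 18.2 kcal/mol at B3LYP/6-31G(d), 13.0 kcal/mol at M06-2X/6-31G(d), 15.0 kcal/mol at PBE0-D3(BJ)/def2-TZVP and 17.1 kcal/mol at ωB97M-V/def2-TZVP.

Each of these figures needs a reference as well. What is the shift against the level that made the geometries? Going from B3LYP-D3(BJ)/def2-SVP to B3LYP/6-31G(d)//B3LYP-D3(BJ)/def2-SVP, in electronic energy in the gas phase, raises the barrier, counted from the separated molecules, by 7.3 kcal/mol. Next, going from B3LYP-D3(BJ)/def2-SVP to M06-2X/6-31G(d)//B3LYP-D3(BJ)/def2-SVP, in electronic energy in the gas phase, raises the barrier, counted from the separated molecules, by 2.1 kcal/mol. Likewise, going from B3LYP-D3(BJ)/def2-SVP to PBE0-D3(BJ)/def2-TZVP//B3LYP-D3(BJ)/def2-SVP, in electronic energy in the gas phase, raises the barrier, counted from the separated molecules, by 4.1 kcal/mol.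

Where does the step lead?

The step shows a reaction energy of -49.9 kcal/mol in electronic energy between the minima at the two ends of the path at B3LYP-D3(BJ)/def2-SVP in the gas phase. The step has a reaction energy of -50.5 kcal/mol in electronic energy between the minima at the two ends of the path at ωB97M-V/def2-TZVP//B3LYP-D3(BJ)/def2-SVP in the gas phase.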